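Start with what sits on the reacting atoms in `Fc1cc(F)cc([C:3]2=[CH:4][C@@H:2]3O[C@H:7]2[CH:6]=[CH:8]3)c1>>Fc1cc(F)cc([C:3]#[CH:4])c1.o1[cH:2][cH:8][cH:6][cH:7]1`. C3 carries a difluorophenyl ring, with a fluorine on each of the two positions meta to C3, and C4 carries a hydrogen. C2 and C7 each carry a hydrogen, and the ring oxygen bridges these two carbons. The step drawn here, read from left to right, is a retro-Diels-Alder loss of an alkyne from a 7-oxanorbornadiene to a furan.

The left side is a single bicyclic molecule. The carbons C2, C4, C3, C7, C6 and C8 make up a six-membered ring, and the oxygen spans it from C2 to C7, giving two five-membered rings that share that oxygen. The six-membered ring holds two carbon-carbon double bonds, C3-C4 and C8-C6, and C6 and C8 each bear one hydrogen. The right side holds two separate molecules. One is a terminal alkyne, with the difluorophenyl ring on C3 and the hydrogen on C4. The other is furan, a five-membered ring that runs from the oxygen through C2, C8, C6 and C7 and back to the oxygen. The bonds that are gone are C2-C4 and C7-C3: both break, and they are the only links between the two parts of the left-hand molecule. No bond forms between atoms that were apart on the left side. C3-C4 becomes a triple bond. In the furan ring, C2-C8 rises to a double bond, C6-C7 rises to a double bond, and C8-C6 drops to a single bond.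

By reaction energy is meant the difference between the separate, relaxed molecules of the two sides; all energies are electronic energies in the gas phase; the geometries come from B3LYP-D3(BJ)/def2-SVP and stay the same at both levels. At B3LYP/def2-SVP this step's reaction energy is 5.5 kcal/mol; at B3LYP-D3(BJ)/def2-SVP it is 13.0 kcal/mol: the reaction energy shifts by +7.5 kcal/mol. In this class, with 242 steps counted, the median shift is +7.0 kcal/mol, with eight of ten between +5.5 kcal/mol and +10.2 kcal/mol; this step, one of those counted, lies inside that span. Given a further step of the class, its reaction energy at B3LYP/def2-SVP plus 7.0 kcal/mol stands for the one at B3LYP-D3(BJ)/def2-SVP, usually to within 3.2 kcal/mol, that span's farthest reach from its median; the margin tells how well the one level can stand in for the other in this class, not how accurate either is. For this step the rule yields 5.5 kcal/mol plus 7.0 kcal/mol, that is 12.5 kcal/mol; at B3LYP-D3(BJ)/def2-SVP the calculation gives 13.0 kcal/mol, 0.5 kcal/mol away, inside the margin.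

How often such an estimate holds was counted on some computed cases of the class; for further cases it may hold less often.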